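What does this step cost, `c1c(c(F)c2c(sc(Cc3cn(c4ccccc34)[C@@H]([C@](OCC(F)(F)F)([O-:7])[NH+:1]3CCCC3)C)n2)c1F)F.c1cc[nH:8][c:3](c1)=[O:9]>>n1(c2ccccc2c(Cc2nc3c(c(F)cc(c3s2)F)F)c1)[C@H](C)[C@@]([N:1]1CCCC1)([OH:7])OCC(F)(F)F.[c:3]1([n:8]cccc1)[OH:9]`, and where do H1 and H8 stand at the transition state?

The forecaster pictured the pyridone as a shuttle lying across the adduct. Look at the drawing with me. In the substrate, O7 carries the negative charge, N1 carries the positive charge and H1, and both sit on one carbon. The pyridone holds H8 on N8 and has O9 as its carbonyl oxygen. On the right of the arrow, the former H8 sits on O7 and the former H1 sits on O9. So O7-H8 and H1-O9 form, while N1-H1 and N8-H8 break.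

Now to the forecaster's reasoning. The forecaster reasoned that separated charges on nearby atoms should make a poor arrangement in the gas phase. It reasoned that neutralising those charges should release a lot of energy. It expected short contacts between the partners in the reactant. It concluded that this driving force and those short contacts should keep the barrier down. It thought the cost should come from compressing those contacts and from losing amide character in the pyridone.

The forecaster reasoned that O7 should be the most basic site and should drive the event. It expected H8 to move first, with N8-H8 clearly stretched. It thought O9 would be a weaker base until it gained negative charge from the loss of H8. It expected H1 to remain mainly on N1, with H1-O9 a close contact short of a formed bond.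

Now we can put the calculation beside all this. As drawn, the step is a proton relay via 2-pyridone that turns a zwitterionic tetrahedral adduct into the neutral one. The origin of both geometries and energies is a neural network potential, OrbMol v2. For everything below, the zero is the minimum on the reactant side, in gas-phase electronic energy; in that minimum the molecules form a single complex.

The step as drawn comes with a reaction energy of -1.4 kcal/mol from start to end of the path, where the products remain together as one complex. At this level and from this zero, the step releases less energy than the forecaster expected. The reactants face a barrier that comes to 5.1 kcal/mol. The blind guess of 2.5 kcal/mol for the barrier turned out 2.6 kcal/mol too low. A single arrangement and conformer of the partners was followed, and a lower one may exist.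

Look at H8 now. On its pyridone side the computation shows N8-H8 at 1.05 Å at the start of the path and N8-H8 measuring 1.35 Å at the saddle. The guess of 1.25 Å for N8-H8 was 0.10 Å too short. The substrate side of H8 has O7-H8 at 1.14 Å in the transition structure and O7-H8 measuring 1.00 Å at the product end.

Turn to H1. Its ammonium side has N1-H1 measuring 1.06 Å at the start of the path and N1-H1 measuring 1.15 Å at the saddle.

A second measure of these bonds helps here. Bond orders are Wiberg values, by GFN2-xTB. Around H8 the saddle point has a bond order of 0.35 for N8-H8 in the transition state and a bond order of 0.52 for O7-H8. Around H1 it has a bond order of 0.60 for N1-H1 and a bond order of 0.29 for H1-O9. The carbon-oxygen bond of the pyridone shows a bond order of 1.33 for O9-C3.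

Then comes H1 on its pyridone side, with an H1-O9 separation of 1.37 Å at the saddle point and H1-O9 measuring 1.00 Å in the path's last minimum. The blind guess of 1.45 Å for H1-O9 in the transition structure turned out 0.08 Å too long. The potential approximates ωB97M-V/def2-TZVPD. A correction fitted to DFT on steps of this kind lowered the energy of the saddle point by three tenths of a kcal/mol. The electronic energies include no zero-point energy, and a hydrogen moves in this step.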